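`C1CC1[C:4]#[N+:5][O-:2].C[C:6]#[CH:8]>>C[c:6]1[o:2][n:5][c:4](C2CC2)[cH:8]1`

`C1CC1[C:4]#[N+:5][O-:2].CO[C:6]#[CH:8]>>CO[c:6]1[o:2][n:5][c:4](C2CC2)[cH:8]1`

The pair shown is made of two reactions of a single class: from left to right as drawn, a 1,3-dipolar cycloaddition of a nitrile oxide to an alkyne each time.

Both reactions have the same left-hand partner: the nitrile oxide, with the cyclopropyl ring on C4, a triple bond from C4 to N5, and O2 on N5; N5 carries a positive formal charge and O2 a negative one. The other partner on the left is in each case a terminal alkyne, with C6 and C8 joined by a triple bond and a hydrogen on C8. On the right-hand side stands one molecule, a ring of five atoms in the sequence O2, N5, C4, C8, C6. The right-hand side has two bonds that the left-hand side lacks: C4-C8 and O2-C6. Gone are the triple bond between C4 and N5, the triple bond between C6 and C8, and both formal charges; each of those two atom pairs is still joined, as neighbours in the ring. The one group that is changed stands on C6. In the methyl member it is a methyl group, in the methoxy member a methoxy group, bonded through its oxygen. On each side of both reactions the group sits directly on C6, an atom whose bonds change: on the left on the alkyne carbon that bears no hydrogen, on the right at the ring position between O2 and C8.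

Which member has the lower, that is the more negative, reaction energy is said only for differences above 1.0 kcal/mol; both reaction energies are defined alike: the difference between the separate, relaxed molecules of the two sides, with the left-hand side subtracted; the structures of reactants and products were optimised once, at B3LYP-D3(BJ)/def2-SVP, and both levels use them; what is compared throughout is the electronic reaction energy in the gas phase.

The methyl member's reaction energy at B3LYP/def2-SVP amounts to -77.3 kcal/mol, the methoxy member's to -86.2 kcal/mol; the methoxy member's reaction energy is the lower of the two, by 8.9 kcal/mol.

For the reaction energy at B3LYP-D3(BJ)/def2-SVP the calculation returns -82.4 kcal/mol for the methyl member and -91.3 kcal/mol for the methoxy member, so that the methoxy member lies 8.9 kcal/mol lower.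

The difference, the methoxy member's reaction energy less the methyl member's, is itself a reaction energy: that of a formal exchange, the methoxy member's reaction run forwards and the methyl member's run backwards.

On going from B3LYP/def2-SVP to B3LYP-D3(BJ)/def2-SVP the reaction energy of the methyl member shifts by -5.1 kcal/mol, the one of the methoxy member by -5.1 kcal/mol: the difference stays at -8.9 kcal/mol, the same to the tenth.

From 82 reactions of this class 101 pairs were formed and counted: a reaction energy shifts by 6.1 kcal/mol in the median, a difference by 0.4 kcal/mol (sizes only); eight in ten differences change by 1.1 kcal/mol at most; a lower member is named at B3LYP/def2-SVP in 61 pairs; at B3LYP-D3(BJ)/def2-SVP that member stays lower in 53, gives way in none, and the call is too close in 8; that count includes this pair.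

If a further pair from the class is to be judged, take the difference as it stands at B3LYP/def2-SVP and use that value at B3LYP-D3(BJ)/def2-SVP: eight pairs out of ten stay within 1.1 kcal/mol; of the 61 ranked pairs the ranking survives in 53; one reaction energy alone shifts by 6.1 kcal/mol in the median, at least double the 0.4 kcal/mol of a difference; the accuracy of either level is not what these counts test.

The rule holds exactly here: the difference is the same to the tenth at both settings; and the methoxy member keeps the lower reaction energy from B3LYP/def2-SVP to B3LYP-D3(BJ)/def2-SVP.

How often such an estimate holds was counted on some computed cases of the class; for further cases it may hold less often.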